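A: Begin with what the forecaster could see: the drawn reactant `O/[C:5](=[C:8](\[OH:4])[CH3:7])[CH2:2]O`, the two products `[H]/[O+:4]=[C-:8]\[C:5](O)=[CH:2]\O` and `[CH4:7]`, the list of bonds that change, and the method. What it had no sight of was any number from the calculation.

B: Then read me the drawing yourself.

A: C8 carries the methyl carbon C7 and the hydroxyl oxygen O4. C8 is double-bonded to C5, and C5 is bonded to C2, which carries a hydroxyl group and H2. Between reactant and products C7-C8 breaks, C2-H2 breaks and C7-H2 forms. Methane is one product. In the other product C8 is drawn with a negative formal charge and O4 with a positive one.

B: And the reacting atoms?

A: H2, C2, C5, C8 and C7 form a ring of five atoms at the transition state.

B: How did the forecaster argue toward a barrier?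

A: The forecaster reasoned that two sigma bonds are given up while only one bond of methane is made. It reasoned that the fragment left behind would be a hydroxycarbene, and mistakenly saw little to stabilise it, when in fact a lone pair on O4 donates strongly into the carbene carbon C8. The forecaster argued that neither the leaving methyl group nor the migrating hydrogen would have polar assistance. The hydroxyl groups, it thought, would help only slightly. From all this the forecaster concluded that the elimination should be among the costly closed-shell rearrangements.

B: And the look of the transition state?

A: The forecaster expected a costly product side and therefore a late transition state. It pictured the bond to the methyl carbon as stretched beyond the middle of its breaking. The new bond to hydrogen was expected to be longer than in methane.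

B: Now the geometry from the calculation.

A: The saddle point shows lengths of 1.27 Å for C7-H2 and 2.16 Å for C7-C8 and 1.53 Å for C2-H2 at the transition state.

B: Lengths alone say little on how much of each bond remains. What do you mean by a bond order?

A: A definition for that: by bond order is meant the Wiberg bond order in the IAO basis, by charge the IAO charge, at B3LYP-D3(BJ)/def2-SVP on the data set's geometries. The calculation gives a C7-H2 bond order of 0.57 at the transition state, a C7-C8 bond order of 0.37 and a C2-H2 bond order of 0.32.

B: How do the two breaking bonds compare?

A: On these two, the bond order of C7-C8 at the transition state, 0.37, and that of C2-H2, 0.32, are about the same. In shares of change, C7-C8 has made 64% of its change in bond order at the transition state, and C2-H2 has made 66% of its change in bond order.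

B: And the forming one?

A: For that bond, C7-H2 has made 58% of its change in bond order. Across the three, the three forming and breaking bonds have made 63% of their change in bond order on average, and the calculation gives a synchronicity of 0.96 at the transition state.

B: What of the skeleton that stays?

A: The calculation gives a C8-O4 bond order of 1.26 at the transition state, a C5-C8 bond order of 1.44 and a C2-C5 bond order of 1.26. The methyl carbon bears a charge of -0.51 e on C7, and the hydrogen has a charge of 0.17 e on H2.

B: Before the energies, state the convention.

A: The convention is this: unless something else is named, an energy here is an electronic energy at B3LYP-D3/TZVP in the gas phase, and a barrier is counted from the reactant as the data set optimised it on its own. Bond orders and charges are ours, at B3LYP-D3(BJ)/def2-SVP on the geometries of the RGD1 data set; the energies are that set's own, at B3LYP-D3/TZVP; the set assigned the saddle point to this reaction with a trained classifier, and it reports no path followed from it at a DFT level.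

B: How high is the saddle point?

A: The calculation gives a 109.3 kcal/mol barrier in electronic energy at B3LYP-D3/TZVP in the gas phase (above the reactant as the data set optimised it on its own).

B: And the two sides against each other?

A: The calculation gives a 39.1 kcal/mol reaction energy in electronic energy at B3LYP-D3/TZVP in the gas phase (between the molecules of the two sides, each as the data set optimised it on its own). For the back reaction it gives a reverse barrier of 70.2 kcal/mol in electronic energy at B3LYP-D3/TZVP in the gas phase (above the separate products, each as the data set optimised it on its own).

B: Then item by item. The position of the transition state?

A: On the position, the blind forecast that the transition state would be late holds: the transition state is late.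

B: The breaking bond to the methyl carbon?

A: On that length, the blind forecast of 2.20 Å for C7-C8 at the transition state is 0.04 Å longer than the calculated value and counts as a hit.

B: The new bond to hydrogen?

A: On that length, the forecast of 1.40 Å for C7-H2 is 0.13 Å longer than the calculated value and counts as a hit.

B: And the height?

A: On the height, the blind forecast of 80.0 kcal/mol for the barrier in electronic energy at B3LYP-D3/TZVP in the gas phase (above the reactant as the data set optimised it on its own) lies 29.3 kcal/mol under the calculated value.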